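In `CC(=O)Oc1cccc([C:9]#[N+:2][S-:7])c1.Br[C:5]#[CH:6]>>CC(=O)Oc1cccc(-[c:9]2[n:2][s:7][cH:6][c:5]2Br)c1`, two bonds form: C9-C5 joins a carbon of the one reactant to an alkyne carbon of the other, and S7-C6 joins the sulfur S7 to the alkyne carbon C6. No bond breaks as drawn, but C9-N2 and C5-C6, each triple in its reactant, are no longer triple in the product. One reactant is a nitrile sulfide, a three-atom chain in which C9 is bonded to N2 and N2 to the terminal S7; N2 carries a formal positive charge and S7 a formal negative charge. C9 carries a benzene ring, and that ring has an acetoxy group at the position meta to C9, so one ring carbon lies between the carbon bonded to C9 and the carbon bonded to the ester oxygen. The other reactant is bromoacetylene, a terminal alkyne of two carbons with bromine on C5 and hydrogen on C6. What is new in the product is a five-membered ring made of C9, N2, S7, C6 and C5, in which C9 bears the benzene ring, C5 the bromine and C6 the hydrogen, and in which neither N2 nor S7 carries a formal charge.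

For this reaction's class there is a card (the numbers of one class's reactions, counted together), made from 37 reactions that we computed ourselves; as drawn, each is a 1,3-dipolar cycloaddition of a nitrile sulfide to an alkyne; all of them pair a nitrile sulfide with a terminal alkyne; where a reaction has more than one path, the card counts the one that bonds the substituted carbon of the alkyne to the carbon end of the dipole. All energies here are electronic, at ωB97M-V/def2-TZVP//B3LYP-D3(BJ)/def2-SVP in the gas phase, and a barrier is measured from the separated molecules. From 10.7 kcal/mol to 12.5 kcal/mol run the middle eight tenths of the card's barriers; the median of all is 11.8 kcal/mol. With each member left out in turn, the median of the others misses its barrier by 0.6 kcal/mol on the mean and comes within two kcal/mol for 100% of them. The other members' median gives this reaction 11.8 kcal/mol. 10.2 kcal/mol is the barrier from this reaction's own calculation. Held against the range that eight in ten of the card's barriers fill, this barrier lies under its lower end. By 1.6 kcal/mol the estimate is too high: a miss larger than the card's mean error, 0.6 kcal/mol. At the saddle point, the card has C9-C5 between 2.38 Å and 2.40 Å in eight of ten reactions and estimates 2.38 Å; calculated: 2.39 Å; the card has S7-C6 between 2.66 Å and 2.68 Å in eight of ten reactions and estimates 2.67 Å; calculated: 2.67 Å.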